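`c1ccc([C@H:7]2[CH:2]=[C:5](c3ccco3)[CH2:8][N:1]=[N:4]2)cc1`

Start with the ring as drawn and look at what sits on it. C7 carries a hydrogen and a phenyl group, and it is bonded to N4. C5 carries a furyl group and is double-bonded to C2, which carries a single hydrogen. Next to C5 stands C8, a methylene carbon bonded to N1. N1 and N4 sit side by side, joined by a double bond. Count the ring and you reach six atoms: C7, C2, C5, C8, N1 and N4.

Here is the reaction as drawn: `c1ccc([C@H:7]2[CH:2]=[C:5](c3ccco3)[CH2:8][N:1]=[N:4]2)cc1>>c1ccc(/[CH:7]=[CH:2]\[C:5](c2ccco2)=[CH2:8])cc1.[N:1]#[N:4]`

As drawn, from left to right, this step is a retro-Diels-Alder loss of dinitrogen from a 3,6-dihydropyridazine to a diene.

What do you find on the right-hand side? You find dinitrogen and an open chain. The phenyl group stays on C7, C7 is double-bonded to C2, and the furyl group stays on C5, which is double-bonded to C8.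

Which bonds must change to get there? Two bonds break: C8-N1 and C7-N4. N4-N1 rises to a triple bond, C8-C5 and C2-C7 rise to double bonds, and C5-C2 drops to a single bond.

Now put yourself in the place of a forecaster who has only these structures. What would you say about the course of the step? The forecaster reasoned that the electrons would reorganize cyclically through a single transition state. It concluded that there would be no intermediate and one stage. The forecaster expected a large driving force from the dinitrogen and the conjugated diene. It thought that such a driving force would leave the two bonds only moderately stretched at the transition state. The forecaster judged that transition state to be central.

Would the two breaking bonds behave alike? The forecaster argued that the phenyl ring on C7 would delocalize developing electron density. It thought that C8 would get less effective support from its neighbour C5. The forecaster concluded that C7-N4 would change earlier than C8-N1.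

And how high should the barrier be? The forecaster inferred the height from the mild heating that it associated with rings of this type, and it thought the phenyl group on C7 would bring that height down somewhat.

Now turn to the calculation. The level is B3LYP-D3(BJ)/def2-SVP in the gas phase and the energies are given in electronic energy, unless something else is named; a barrier is counted from the minimum at the reactant end of the path. The bond orders are of Wiberg's kind, in the IAO basis.

Begin with the energy and the two carbon-nitrogen bonds at the first point we take. At 1% of the stretch of the path in which the bonds change the electronic energy at B3LYP-D3(BJ)/def2-SVP in the gas phase is 2.6 kcal/mol above the minimum at the reactant end of the path, with C8-N1 at 1.52 Å (bond order 0.93), C7-N4 at 1.61 Å (0.84).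

Where does the transition state lie? The transition state comes at 32% of the stretch of the path in which the bonds change. What do the two carbon-nitrogen bonds look like at that saddle point? At 32% of the stretch of the path in which the bonds change the electronic energy at B3LYP-D3(BJ)/def2-SVP in the gas phase is 9.2 kcal/mol above the minimum at the reactant end of the path, with C8-N1 at 1.68 Å (bond order 0.70), C7-N4 at 2.01 Å (0.47).

How high is the climb, then? The climb comes out as a barrier in electronic energy above the minimum at the reactant end of the path at B3LYP-D3(BJ)/def2-SVP in the gas phase that comes to 9.2 kcal/mol. Right beside it stands a barrier in electronic energy above the minimum at the reactant end of the path at ωB97M-V/def2-TZVP//B3LYP-D3(BJ)/def2-SVP in the gas phase that comes to 14.0 kcal/mol. On the height, the blind forecast of 26.0 kcal/mol for the barrier in electronic energy above the minimum at the reactant end of the path at B3LYP-D3(BJ)/def2-SVP in the gas phase was 16.8 kcal/mol too high. As for the place of the saddle point on the path, the blind forecast that the transition state would be central does not hold: judged by how far the bond changes have come, the transition state is early.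

Do the two carbon-nitrogen bonds change together or one after the other? The forecast that C7-N4 would change before C8-N1 along the path has the numbers leaning in its favour: they put C7-N4 ahead, though not by enough on every measure for a firm call.

How many stages are there? The forecast that the path would run in one stage holds: the path has a single stage.

Now cross to the other side of the saddle point and look at the same two bonds once more, at the last point we take. At 96% of the stretch of the path in which the bonds change the electronic energy at B3LYP-D3(BJ)/def2-SVP in the gas phase is 19.5 kcal/mol below the minimum at the reactant end of the path, with C8-N1 at 2.43 Å (bond order 0.07), C7-N4 at 2.54 Å (0.04). The point at 96% of that stretch is not the path's end: its energy stands 13.7 kcal/mol above the minimum at the product end of the path. The reaction as a whole comes out with a -33.2 kcal/mol reaction energy in electronic energy between the minima at the two ends of the path at B3LYP-D3(BJ)/def2-SVP in the gas phase.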